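`C[CH2:3][CH2:1][C:4](=O)ON`

I have to make C4-H3 and break C3-H3 and C1-C4 in `C[CH2:3][CH2:1][C:4](=O)ON>>C[CH:3]=[CH2:1].NO[CH:4]=O`: what kind of step is this, and what barrier does it carry?

A carbon-hydrogen bond forms, a carbon-carbon bond breaks, a carbon-hydrogen bond breaks and a carbon-carbon single bond becomes a double bond: this pattern the step shares with the other members of its class, steps that start from one molecule, all from two public data sets, all recomputed alike. Membership goes by the changing bonds and by which of them share an atom, not by what else the molecule bears; the largest member has 10 non-hydrogen atoms.

Let us read the reactant `C[CH2:3][CH2:1][C:4](=O)ON` patiently, atom by atom. It is a single open chain. C4 is its carbonyl carbon: it carries the doubly bonded oxygen and a further oxygen, and that further oxygen bears an amino group. C1 is a methylene carbon that ties C4 to C3. C3 is a methylene carbon too, with H3 as one of its two hydrogens and a methyl group as its other carbon neighbour. H3 starts on C3, and C3 and C4 share no bond: C1 stands between them. At the saddle point C1, C3, H3 and C4 make up a ring of four atoms. In the same step C1-C4 breaks, C3-H3 breaks, C4-H3 forms and C1-C3 rises to a double bond. Two molecules leave. One is propene, `[CH2:1]=[CH:3]C`, with C1 as a methylene end and C3 bearing the methyl group and one hydrogen. The other is the formate `NO[CH:4]=O`, in which C4 now bears the former H3.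

Gas phase, electronic energies, barriers from the minimum at the reactant end of the path; the geometries come from B3LYP-D3(BJ)/def2-SVP. At B3LYP-D3(BJ)/def2-SVP this step's barrier is 96.5 kcal/mol, at ωB97M-V/def2-TZVP 97.2 kcal/mol: a move by +0.7 kcal/mol. Among the 309 steps of its class computed alike the median move is +2.7 kcal/mol; between +0.1 kcal/mol and +5.4 kcal/mol lie eight of ten: this step lies inside that span. To estimate the barrier at ωB97M-V/def2-TZVP of a next step computed alike, take its barrier at B3LYP-D3(BJ)/def2-SVP, add the median of the class and keep 2.7 kcal/mol as allowance; eight of ten or more of the counted steps lay inside. This step's own two misses: 0.7 kcal/mol with nothing added, 2.0 kcal/mol with the median added (99.2 kcal/mol against 97.2 kcal/mol); the second is within the allowance; for this one step adding the median widens the miss. This step belongs to the 309 steps counted.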